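Which bonds are made and which are lost in `O=c1o[cH:4][cH:3][cH:9][cH:6]1.CS[C:8]#[CH:2]>>CS[C:8]1=[CH:2][C@H:4]2OC(=O)[C@@H:6]1[CH:9]=[CH:3]2`, and what is each molecule on the two sides?

The step drawn here, read from left to right, is a Diels-Alder reaction of a 2-pyrone with an alkyne.

Two bonds have to be made, C6-C8 and C4-C2, and no bond breaks outright. The other changes are changes of bond order: C8-C2 drops from a triple to a double bond, C6-C9 and C3-C4 drop to single bonds, and C9-C3 rises to a double bond.

The left side holds two molecules. The pyrone is a six-membered ring with an ester group built into it, and its other four ring atoms run C4, C3, C9, C6. The ester oxygen sits on C4 and the ester carbonyl carbon on C6. The alkyne has C8 and C2 as its two carbons, with a methylsulfanyl group on C8 and a hydrogen on C2. The new bond C6-C8 joins the ring carbon beside the carbonyl to the sulfur-bearing alkyne carbon, and the new bond C4-C2 joins the ring carbon beside the oxygen to the hydrogen-bearing alkyne carbon.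

The right side holds one molecule, a bicyclic lactone. C4 and C6 are its two bridgeheads, each a stereocentre as drawn and each with one hydrogen. Three bridges of two atoms each link them: the ester unit, the pair C2 and C8, and the pair C3 and C9.

The geometries, the harmonic frequencies and the energies all come from one level, B3LYP-D3(BJ)/def2-SVP in the gas phase; both reaction energies are taken between the separate, relaxed molecules of the two sides, the reactant side's energy being taken off the product side's; the class is one in which two molecules become one; 298.15 K, every species an ideal gas at 1 atm.

This step's reaction energy is -39.8 kcal/mol in electronic energy and -21.6 kcal/mol in free energy: a correction of +18.2 kcal/mol.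

+15.1 kcal/mol is the entropy term by itself: two freely moving molecules have become one, which trades translation and rotation for vibration; the remaining +3.1 kcal/mol of the correction comes from zero-point energy and thermal enthalpy.

Across all classes, over 22,021 computed steps in which two molecules become one (none larger than 28 non-hydrogen atoms), the median of the corrections is +18.1 kcal/mol and four in five fall between +16.1 kcal/mol and +19.7 kcal/mol; without a class to go by, the estimate is the electronic reaction energy plus 18.1 kcal/mol, give or take 2.0 kcal/mol. That count is mostly of cycloadditions, though, and a whole class of any kind can lie outside its margin, often at about 15 kcal/mol.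

In this one class 389 steps are counted: median correction +18.1 kcal/mol, four fifths of them between +16.6 kcal/mol and +18.9 kcal/mol; this step's own correction lies inside that range.

The finer rule puts the reaction energy in free energy of a further step of the class at its electronic reaction energy plus 18.1 kcal/mol, margin 1.5 kcal/mol, as far as that range reaches from the median; a margin here is on the correction alone, not on the reaction energy's own accuracy.

On this step, by the count of molecules alone, -39.8 kcal/mol plus 18.1 kcal/mol gives -21.7 kcal/mol, 0.1 kcal/mol from the computed -21.6 kcal/mol: inside the count's margin of 2.0 kcal/mol.

The class's rule, worked likewise: -39.8 kcal/mol plus 18.1 kcal/mol gives -21.7 kcal/mol, 0.1 kcal/mol from the computed -21.6 kcal/mol, inside the class's margin of 1.5 kcal/mol; of the two rules neither lands nearer.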